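The forecaster had the drawn structures and the list of bonds that change, along with the level and the medium, and that was all: no energy and no length from the calculation. Here is the scheme: `c1(nc2ccc(Br)cc2c(O[c:7]2ccc3[c:2]([cH:1]2)oc(cc3C)=O)c1)Cl.[C:9](F)(F)F>>F[C:9](F)(F)[C@H:1]1[C:7](C=Cc2[c:2]1oc(cc2C)=O)Oc1c2c(ccc(c2)Br)nc(c1)Cl`.

Read it like any other scheme. The trifluoromethyl radical has its unpaired electron at C9. The ring carbon C1 carries a hydrogen and is bonded to C2, which bears the ring oxygen, and to C7, which bears the aryloxy oxygen. In the product C1 is a saturated carbon carrying the trifluoromethyl group, and the radical centre is drawn at C7. C1-C9 forms as the new bond, and C1-C7 and C2-C1 each drop to a single bond. The drawing shows an addition of a small carbon radical to a carbon of a six-membered aromatic ring.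

The forecaster reasoned that the radical was highly reactive and electron-poor, and that the strong new carbon-carbon bond would make the addition clearly exothermic. It reasoned that C1, with an oxygen donor on either side, would suit the polarity of the radical. The forecaster expected the oxygen lone pairs to help carry the spin developing on the neighbouring carbons. It thought the pyranone ring should count somewhat against the attack, and that the benzene ring would have to begin to distort. The forecaster argued that long-range attraction between the two partners should bring the transition state down relative to the separate molecules. It concluded that the step should be easy, with a positive barrier. The forecaster inferred that an early step would have a reactant-like transition state, with C1-C9 long.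

Values are gas-phase electronic energy, measured from the separate molecules. Behind both energies and geometries stands a neural network potential named OrbMol v2.

For the overall step the calculation gives a -23.0 kcal/mol reaction energy, between the isolated, relaxed molecules of the two sides. The addition itself has a barrier of 3.6 kcal/mol. The blind forecast of 3.0 kcal/mol for the barrier turned out 0.6 kcal/mol too low. The path was followed from one starting conformer.

Next, the bonds at C1. The substrate has a C1-C7 separation of 1.38 Å in the path's first minimum and C2-C1 measuring 1.39 Å in the path's first minimum. On the other side of the scheme stand C1-C7 measuring 1.50 Å in the path's last minimum, C2-C1 measuring 1.50 Å at the product end and C1-C9 measuring 1.54 Å in the path's last minimum. Between these two pictures lies the saddle point, with C1-C7 measuring 1.41 Å in the transition structure, C2-C1 measuring 1.41 Å in the transition structure and C1-C9 measuring 2.20 Å at the transition state. The guess of 2.35 Å for C1-C9 ended up 0.15 Å too long. The potential mimics ωB97M-V with def2-TZVPD. To match DFT on steps of this kind, the energy of the separated reactants was raised by four tenths of a kcal/mol.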